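`O=c1o[cH:5][cH:8][cH:2][c:6]1C(F)(F)F.[CH:7]#[CH:9]>>O=C1O[C@H:5]2[CH:8]=[CH:2][C@:6]1(C(F)(F)F)[CH:7]=[CH:9]2`

`O=c1o[cH:5][cH:8][cH:2][c:6]1C(F)(F)F.OC[C:7]#[CH:9]>>O=C1O[C@H:5]2[CH:8]=[CH:2][C@:6]1(C(F)(F)F)[C:7](CO)=[CH:9]2`

Taken from left to right as drawn, the one reaction is a Diels-Alder reaction of a 2-pyrone with an alkyne and so is the other.

Both left-hand sides hold the same pyrone, with a trifluoromethyl group on C6, which is bonded to the carbonyl carbon of the ring, and with C5 bonded to the ring oxygen. Beside it stands an alkyne with the triple bond C7-C9. Each right-hand side holds a single bridged bicyclic molecule with C5 and C6 as its bridgeheads. In both members two bonds form, C6-C7 and C5-C9, and no bond breaks as drawn. C2-C8 rises to a double bond, C6-C2 and C8-C5 each drop to a single bond, and C7-C9 is a double bond on the right-hand side. The one group that is changed stands on C7: a hydrogen atom in the hydrogen member, a hydroxymethyl group in the hydroxymethyl member. On the left-hand side C7 is an alkyne carbon, and its partner C9 carries a hydrogen atom in both members. On the right-hand side C7 is an alkene carbon bonded to C6 and C9. The changed group therefore stands directly on an atom whose bonds change, on both sides, and on the right-hand side it is next to the bridgehead C6.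

The same structures, those optimised at B3LYP-D3(BJ)/def2-SVP, are used at both levels; a difference of 1.0 kcal/mol or less is too close to call; above that, the lower reaction energy is the more negative or less positive one; the reaction energies compared are electronic ones, for the gas phase; one definition serves both members: right-hand side less left-hand side, taken between the separate, relaxed molecules of the two sides. At B3LYP/def2-SVP the reaction energy of the hydrogen member is -31.8 kcal/mol and that of the hydroxymethyl member -30.4 kcal/mol: the hydrogen member is lower in reaction energy by 1.4 kcal/mol. The hydrogen member has a reaction energy of -38.8 kcal/mol at B3LYP-D3(BJ)/def2-SVP, the hydroxymethyl member one of -39.8 kcal/mol: a difference of 1.0 kcal/mol, too close to call. The difference, the hydroxymethyl member's reaction energy less the hydrogen member's, is what a formal exchange would cost or give: the hydroxymethyl member's reaction forwards together with the hydrogen member's backwards. Between B3LYP/def2-SVP and B3LYP-D3(BJ)/def2-SVP the shifts in reaction energy are -7.0 kcal/mol for the hydrogen member, -9.4 kcal/mol for the hydroxymethyl member; the difference reads +1.4 kcal/mol at B3LYP/def2-SVP and -1.0 kcal/mol at B3LYP-D3(BJ)/def2-SVP and so changes by 2.4 kcal/mol. In this class, where 533 pairs of 315 reactions are counted, the median sizes are 8.9 kcal/mol for the shift of a reaction energy and 1.1 kcal/mol for the change of a difference; in eight pairs out of ten the change stays at 2.3 kcal/mol or less; ranking is possible at B3LYP/def2-SVP for 419 pairs: at B3LYP-D3(BJ)/def2-SVP the ranking comes out the same in 364, opposite in 4, too close to call in 51; this pair was itself counted. Given a further pair from this class, carry the difference at B3LYP/def2-SVP over unchanged; eight times out of ten the difference at B3LYP-D3(BJ)/def2-SVP lies within 2.3 kcal/mol of that; the ranking is kept in 364 of 419 ranked pairs; one reaction energy alone shifts by 8.9 kcal/mol in the median, at least double the 1.1 kcal/mol of a difference; agreement between the two settings is counted; the accuracy of either level is a separate matter. This pair: a change of 2.4 kcal/mol in the difference, outside the 2.3 kcal/mol that covers eight pairs in ten; the ranking that can be given at B3LYP/def2-SVP, with the hydrogen member lower, is too close to call at B3LYP-D3(BJ)/def2-SVP.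

How often such an estimate holds was counted on some computed cases of the class; for further cases it may hold less often.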